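`C=C/[CH:8]=[N+:6](/C)[CH2-:3].COC(=O)C[C:5]#[CH:4]>>C=C[C@@H:8]1[N:6](C)[CH2:3][CH:4]=[C:5]1CC(=O)OC`

`C=C/[CH:8]=[N+:6](/C)[CH2-:3].c1coc([C:5]#[CH:4])n1>>C=C[C@@H:8]1[N:6](C)[CH2:3][CH:4]=[C:5]1c1ncco1`

One class holds both reactions shown: taken from left to right as drawn, either one is a 1,3-dipolar cycloaddition of an azomethine ylide to an alkyne.

The single change between the two structures is the group on C5 of the alkyne: the (methoxycarbonyl)methyl member carries a methylene with a methyl ester on it, and the oxazol-2-yl member carries an oxazole ring, joined through the ring carbon that stands between its oxygen and its nitrogen. On the left of each reaction stand two molecules: that alkyne, with its triple bond C5-C4 and a hydrogen on C4, and the azomethine ylide shared by both members, where N6 bears a plus charge and a methyl group, C3 is a methylene end with a minus charge, and C8 bears a vinyl group and a double bond to N6. On the right stands one molecule, with a ring of five atoms: N6, C3, C4, C5 and C8. Two bonds are new, C8-C5 and C3-C4. C8-N6 drops to a single bond, C5-C4 is now a double bond, and the formal charges on N6 and C3 are gone. The changed group stands on C5 on both sides, directly on an atom whose bonds change: on the left on an alkyne carbon, on the right on a ring carbon that holds the new bond to C8 and the double bond to C4.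

Which member has the lower, that is the more negative, reaction energy is said only for differences above 1.0 kcal/mol; right-hand side less left-hand side, taken between the separate, relaxed molecules of the two sides: that is either member's reaction energy; the reaction energies compared are electronic ones, for the gas phase; reactants and products keep the structures optimised at B3LYP-D3(BJ)/def2-SVP, at whichever level their energy is computed.

At B3LYP-D3(BJ)/def2-SVP the reaction energy of the (methoxycarbonyl)methyl member is -80.7 kcal/mol and that of the oxazol-2-yl member -82.2 kcal/mol: the oxazol-2-yl member is lower in reaction energy by 1.5 kcal/mol.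

The (methoxycarbonyl)methyl member has a reaction energy of -72.8 kcal/mol at B3LYP-D3(BJ)/def2-TZVP, the oxazol-2-yl member one of -74.7 kcal/mol; the oxazol-2-yl member's reaction energy is the lower of the two, by 1.9 kcal/mol.

The difference, the oxazol-2-yl member's reaction energy less the (methoxycarbonyl)methyl member's, is itself a reaction energy: that of a formal exchange, the oxazol-2-yl member's reaction run forwards and the (methoxycarbonyl)methyl member's run backwards.

The shifts from B3LYP-D3(BJ)/def2-SVP to B3LYP-D3(BJ)/def2-TZVP are +7.9 kcal/mol (the (methoxycarbonyl)methyl member) and +7.5 kcal/mol (the oxazol-2-yl member); the difference reads -1.5 kcal/mol at B3LYP-D3(BJ)/def2-SVP and -1.9 kcal/mol at B3LYP-D3(BJ)/def2-TZVP and so changes by 0.4 kcal/mol.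

From 582 reactions of this class 876 pairs were formed and counted: a reaction energy shifts by 7.4 kcal/mol in the median, a difference by 0.4 kcal/mol (sizes only); eight in ten differences change by 0.9 kcal/mol at most; for the 763 pairs that can be ranked at B3LYP-D3(BJ)/def2-SVP, the ranking at B3LYP-D3(BJ)/def2-TZVP is the same in 738, reversed in none and too close to call in 25; this pair was itself counted for the class.

For one more pair from the class, the difference at B3LYP-D3(BJ)/def2-TZVP can be put equal to the one at B3LYP-D3(BJ)/def2-SVP, a rule that is off by 0.9 kcal/mol or less eight times out of ten; the ranking is kept in 738 of 763 ranked pairs; single reaction energies are shifted at least twice as much, 7.4 kcal/mol against 0.4 kcal/mol in the median; the counts compare one setting with the other and give no verdict on either level.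

This pair's own difference changes by 0.4 kcal/mol between the two settings, within the rule's 0.9 kcal/mol; the ranking is the same both times: the oxazol-2-yl member lies lower at B3LYP-D3(BJ)/def2-SVP and at B3LYP-D3(BJ)/def2-TZVP.

How often such an estimate holds was counted on some computed cases of the class; for further cases it may hold less often.

B3LYP-D3(BJ)/def2-TZVP puts the reaction energies too high: on the same geometries ωB97M-V/def2-TZVP gives -85.3 kcal/mol for the (methoxycarbonyl)methyl member and -87.2 kcal/mol for the oxazol-2-yl member.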